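Start with what the forecaster had in front of it: the two structures, the bonds that change, the level, the medium and what was asked. It had no number from the calculation.

The step as drawn: `Clc1ccccc1[N:3]=[N+:2]=[N-:6].O=C1OC(=O)[CH:9]=[CH:8]1>>O=C1OC(=O)[C@H:9]2[N:6]=[N:2][N:3](c3ccccc3Cl)[C@@H:8]12`. As drawn, from left to right, this step is a 1,3-dipolar cycloaddition of an azide to an alkene. Partner A is `[N-:6]=[N+:2]=[N:3]c1ccccc1Cl`, which bears N2, N3 and N6, and partner B is `O=C1[CH:8]=[CH:9]C(=O)O1`, which bears C8 and C9.

Reading the drawing for myself: N3 is the nitrogen attached to the chlorophenyl ring, N6 is the terminal nitrogen of the chain, and N2 stands between them. The chlorine is on the ring carbon next to the one that bears N3. C8 and C9 are the two carbons of the double bond in the other molecule, and each is bonded to a carbonyl carbon of a five-membered ring closed by one oxygen. Two bonds form, N3-C8 and N6-C9. As drawn, C8-C9 drops to a single bond and N3-N2 drops to a single bond. In the product, N2, N3, N6, C8 and C9 make up a new five-membered ring, fused to the old one at C8-C9.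

The forecaster reasoned that the two carbonyl groups would pull electron density out of the double bond and lower its empty orbital. It reasoned that the azide would supply the filled orbital, but mistakenly put that orbital's largest lobe on N6, whereas in an azide that lobe is on the substituted nitrogen, here N3. It thought that delocalization into the aryl ring would damp N3. N6-C9 should therefore be the more advanced bond at the transition state, and N3-C8 should stay the longer one. It guessed a separate length for each of the two. The forecaster judged that the carbonyl groups would ease the barrier and that bending the linear azide would add to it. It guessed a figure for that barrier above the complex of the two partners. It pictured both forming bonds as still stretched at the saddle point and the alkene as only partly pyramidalized. That should make the transition state central, midway along the path.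

Now to the optimised structure. At the terminal end of the azide, the saddle point has an N6-C9 distance of 2.08 Å at the transition state. The forecast of 2.15 Å for N6-C9 is 0.07 Å longer than the calculated value and counts as a hit. At the aryl end, the structure has an N3-C8 distance of 2.03 Å. The forecast of 2.35 Å for N3-C8 is 0.32 Å longer than the calculated value. Side by side, N3-C8 at the transition state, 2.03 Å, is shorter than N6-C9, 2.08 Å. For scale, the product carries an N3-C8 distance of 1.47 Å at the product end of the path and an N6-C9 distance of 1.50 Å.

Next come the bond orders and charges, where charges are IAO charges and bond orders are Wiberg bond orders in the IAO basis, at B3LYP-D3(BJ)/def2-SVP. The two forming bonds stand at a bond order of 0.39 for N3-C8 at the transition state and a bond order of 0.40 for N6-C9. Among the bonds already in place, the same structure has a bond order of 1.37 for N3-N2, a bond order of 2.10 for N6-N2 and a bond order of 1.40 for C8-C9. On average the two forming bonds stand at 41% of their change in bond order. The blind forecast that the transition state would be central holds: the saddle point is central. N6-C9 and N3-C8 are about equally far along at the transition state, and the path has a single stage. Along the path N6-C9 and N3-C8 change together. Charge moves between the partners as well: partner A has given up 0.09 e of charge at the transition state, and partner B has taken up 0.09 e of charge at the transition state.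

Now the energies. Unless the sentence names something else, read every energy as electronic energy at PBE0-D3(BJ)/def2-TZVP on geometries from B3LYP-D3(BJ)/def2-SVP in the gas phase and every barrier as measured from the complex of the two partners. For the frontier orbitals, the gap from the HOMO of partner B to the LUMO of partner A at B3LYP-D3(BJ)/def2-SVP, 7.1 eV, is larger than the gap from the HOMO of partner A to the LUMO of partner B at B3LYP-D3(BJ)/def2-SVP, 3.1 eV. Over the whole step, the path ends with a reaction energy that comes to -16.4 kcal/mol between the minima at the two ends of the path, in electronic energy at PBE0-D3(BJ)/def2-TZVP//B3LYP-D3(BJ)/def2-SVP in the gas phase. Getting the partners into shape has its price, and the electronic distortion energy of partner B at B3LYP-D3(BJ)/def2-SVP in the gas phase, 9.2 kcal/mol, is smaller than that of partner A, 22.6 kcal/mol. Against that stands an electronic interaction energy of -23.8 kcal/mol between the two distorted partners at the transition state at B3LYP-D3(BJ)/def2-SVP in the gas phase. The 22.6 kcal/mol of electronic energy to distort partner A, the 9.2 kcal/mol of electronic energy to distort partner B and the electronic interaction energy of -23.8 kcal/mol between them add up to the barrier of 8.0 kcal/mol in electronic energy above the separated molecules at B3LYP-D3(BJ)/def2-SVP in the gas phase. For the climb out of the complex, the calculation gives a barrier that comes to 17.3 kcal/mol above the complex of the two partners, in electronic energy at PBE0-D3(BJ)/def2-TZVP//B3LYP-D3(BJ)/def2-SVP in the gas phase. The blind forecast of 17.0 kcal/mol for the barrier in electronic energy above the complex of the two partners at PBE0-D3(BJ)/def2-TZVP//B3LYP-D3(BJ)/def2-SVP in the gas phase lies 0.3 kcal/mol under the calculated value and counts as a hit.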